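How high is the barrier for the step `[CH:3](=[CH2:5])COc1c(c(O)cc(-c2cc(oc3c(O)c(ccc32)O)=O)[c:7]1)O>>o1c(cc(c2ccc(c(O)c12)O)-c1[c:7]2c(c(O)c(O)c1)OC[C@@H:3]2[CH2:5])=O`? In kind, the step is a five-membered ring closure by an aryl radical on an allyl group.

In the reactant, C7 is the carbon of the benzene ring that bears the unpaired electron and no hydrogen. One neighbour of C7 carries the ether oxygen of the allyl group; the other carries the fused two-ring unit with its carbonyl group. The same benzene ring bears two hydroxy groups. In the allyl group, the oxygen is bonded to a methylene carbon, this carbon is bonded to C3, and C3 is doubly bonded to the terminal carbon C5.

One bond has to form, C3-C7, and none is drawn as breaking. C5-C3 turns into a single bond. In the product, C3 is a member of the new ring, which also holds C7, the oxygen and its methylene carbon, and C5 hangs from C3 as a methylene group with the unpaired electron.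

How far apart are C3 and C7 at the transition state, and how much has the link between C3 and C5 stretched? The optimised transition state has C3-C7 at 2.32 Å at the saddle, against a C3-C7 distance of 1.52 Å in the path's last minimum. Across reactant, transition state and product, the link between C3 and C5 has C5-C3 measuring 1.32 Å at the reactant end, a C5-C3 distance of 1.35 Å in the transition state and a C5-C3 distance of 1.49 Å at the path's product end.

For the energies, gas-phase electronic energy is meant, counted from the minimum at the start of the path. The energies and geometries were produced by OrbMol v2, a neural network potential.

How high is the transition state, and where does the step finish? The computation gives a 3.6 kcal/mol barrier. The computed step carries a reaction energy of -33.4 kcal/mol, between the minima at either end. The path started from a single initial conformer. The potential mimics ωB97M-V with def2-TZVPD.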